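The methyl member: `FC(F)(F)[C:1]#[N+:8][O-:5].C[C:7]1=[CH:9]CCC1=O>>C[C@@:7]12C(=O)CC[C@@H:9]1[C:1](C(F)(F)F)=[N:8][O:5]2`. The methoxycarbonyl member: `FC(F)(F)[C:1]#[N+:8][O-:5].COC(=O)[C:7]1=[CH:9]CCC1=O>>COC(=O)[C@:7]12C(=O)CC[C@H:9]1[C:1](C(F)(F)F)=[N:8][O:5]2`.

As drawn, from left to right, either reaction is a 1,3-dipolar cycloaddition of a nitrile oxide to an alkene.

Same in both: the nitrile oxide is trifluoroacetonitrile oxide, a chain of C1, N8 and O5 with a trifluoromethyl group on C1, a positive formal charge on N8 and a negative one on O5. Also the same: the alkene partner is a cyclopentenone, a five-membered carbon ring holding a ketone and the ring double bond C9-C7. C7 is the alkene carbon joined directly to the ketone carbon. C9 is the other alkene carbon; it carries one hydrogen and connects through two methylene groups round to the ketone.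

Two bonds form in each reaction: C1-C9 and O5-C7. No bond breaks outright. C9-C7 drops to a single bond, and C1-N8 is drawn triple on the left and double on the right.

Now the one change. The methyl member has a methyl group on C7; the methoxycarbonyl member has a methoxycarbonyl group there, attached through its carbonyl carbon. The varied group therefore sits directly on an atom that takes a new bond, at the O5 end of the ring closure, and C9 carries no such group.

Each product is bicyclic: a new five-membered ring of O5, N8, C1, C9 and C7 is fused to the cyclopentanone ring along C9-C7. C7 ends up with no hydrogen, bonded to O5, C9, the ketone carbon and the varied group.

No structure is optimised anew for the other kind of energy: geometries and harmonic frequencies are those of B3LYP-D3(BJ)/def2-SVP; all barriers here come from one level, B3LYP-D3(BJ)/def2-SVP, in the gas phase; for either member a barrier is the height above the separated molecules; at 1.0 kcal/mol or less a gap counts as too close to call; a free energy here means 298.15 K and an ideal gas at 1 atm for every molecule; at the saddle point the two molecules move as one: of two molecules' translation and rotation only one molecule's is left, and the free energy counts that loss where the electronic energy does not.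

In electronic energy one finds a barrier of 6.2 kcal/mol for the methyl member and of 4.8 kcal/mol for the methoxycarbonyl member; the methoxycarbonyl member's is the lower by 1.4 kcal/mol.

In free energy the barrier is 20.6 kcal/mol for the methyl member and 19.4 kcal/mol for the methoxycarbonyl member; the gap is 1.2 kcal/mol, and the lower barrier is the methoxycarbonyl member's.

With the change of the kind of energy the methyl member's barrier moves by +14.4 kcal/mol and the methoxycarbonyl member's by +14.6 kcal/mol: the gap (the methoxycarbonyl member's barrier less the methyl member's) goes from -1.4 kcal/mol to -1.2 kcal/mol and so moves by 0.2 kcal/mol.

For the 781 pairs counted in this class, which 884 reactions make up, the same change of the kind of energy moves a barrier by 13.0 kcal/mol in the median and a pair's gap by 0.4 kcal/mol, sizes without sign; eight of ten gaps move by 0.8 kcal/mol or less; of the 445 pairs whose gap is called in electronic energy, the order in free energy is the same in 367, the reverse in none and too close to call in 78; the count takes in this pair too.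

Turning to a further pair of the class, the gap in free energy is estimated as the gap in electronic energy, plus or minus 0.8 kcal/mol in eight cases of ten; against a gap's 0.4 kcal/mol, a barrier's own median move is 13.0 kcal/mol: twice as much or more; these numbers are on the change of the kind of energy alone, not on how true the harmonic treatment is.

For this pair the gap's move is 0.2 kcal/mol: within the 0.8 kcal/mol that covers eight cases of ten; the pair's order holds: the methoxycarbonyl member has the lower barrier in electronic energy and in free energy.

How often such an estimate holds was counted on some computed cases of the class; for further cases it may hold less often.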